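The bonds that have to be made and broken in this step carry the atom labels of the reaction as drawn: `C/[CH:5]=[CH:7]/[CH2:9][SiH2:4]C1CC1>>C[C@H:5]([CH:7]=[CH2:9])[SiH2:4]C1CC1`. The step drawn here, read from left to right, is a 1,3-silyl shift of an allylsilane. Si4-C5 is the one bond that forms, and Si4-C9 is the one bond that breaks. Two further bonds keep the same pair of atoms and change their order: C7-C5 drops to a single bond, and C9-C7 rises to a double bond. The reactant, `C/[CH:5]=[CH:7]/[CH2:9][SiH2:4]C1CC1`, is a chain of four carbons with silicon on one end. C9 is a methylene carbon, joined to Si4 and to C7. C7 bears one hydrogen and is doubly bonded to C5. C5 bears one hydrogen and a methyl group, and across the double bond the methyl group and C9 stand trans to each other. Beside C9, Si4 carries two hydrogens and a cyclopropyl group, a three-membered carbon ring joined to silicon through one ring carbon. That ring and the methyl group take no part in the bonds that change: the methyl group stays on C5, and the cyclopropyl group and both hydrogens stay on Si4. In the product, `[CH2:9]=[CH:7][C@@H:5](C)[SiH2:4]C1CC1`, the new bond joins Si4 to C5, which now carries four different groups, namely silicon, hydrogen, the methyl group and C7, and is drawn as a stereocentre of one configuration. The new double bond makes C7 and C9 a terminal vinyl group on C5.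

Gas phase, electronic energies, barriers from the reactant at its lowest located minimum; the geometries come from B3LYP-D3(BJ)/def2-SVP. -1.3 kcal/mol: by so much this step's barrier moves from B3LYP-D3(BJ)/def2-SVP, 48.1 kcal/mol, to B3LYP-D3(BJ)/def2-TZVP, 46.8 kcal/mol. In its class, 138 steps computed alike, the same change comes to -1.3 kcal/mol in the median and to between -1.6 kcal/mol and -0.9 kcal/mol in eight of ten: this step lies inside that span. The barrier at B3LYP-D3(BJ)/def2-SVP with the class's median added came within 0.4 kcal/mol of the barrier at B3LYP-D3(BJ)/def2-TZVP in eight of ten or more of these steps: allow for as much on a next step of the class. For this step the sum is 46.8 kcal/mol and the barrier at B3LYP-D3(BJ)/def2-TZVP 46.8 kcal/mol: 0.0 kcal/mol apart, within the allowance; without the median added the miss is 1.3 kcal/mol; this step is itself among the 138 steps counted.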